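Student: Which bonds have to be made and broken in `CC(C)O[C:7](=[CH2:1])[N-:2][N+:4]#[C:9]c1ccccc1>>CC(C)O[C:7]1=[N:2][N:4]=[C:9](c2ccccc2)[CH2:1]1`?

Tutor: One bond has to be made, C9-C1, and what is given up lies in the multiple bonds along the chain. As drawn, from left to right, this step is a 1,5-electrocyclisation of an N-vinyl nitrile imine.

Start from the left side. The reactant is an open chain of five atoms, C1, C7, N2, N4 and C9, with a methylene group at one end and a phenyl ring on the other. C1 carries two hydrogens and is joined by a double bond to C7. C7 bears an isopropoxy group through its oxygen, and its other neighbour is N2, which carries a formal negative charge. N2 is singly bonded to N4, which carries a formal positive charge, and N4 is tied by a triple bond to C9. C9 has the phenyl ring as its one substituent. The molecule is neutral overall, with its two formal charges on adjacent nitrogens.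

Now the right side. The product is a ring of five atoms, two of them adjacent nitrogens, and it carries no formal charges. C9-C1 is the new bond, and it joins the two ends of the chain. C7-C1 drops to a single bond. N2-C7 rises to a double bond. C9-N4, a triple bond on the left, is a double bond on the right. C1, with its two hydrogens, is now a ring methylene group flanked by C7 and C9.

The energies are electronic, in the gas phase; each reaction energy is taken between the reactant and the product, each at its lowest located minimum; both levels are run on one set of geometries, from B3LYP-D3(BJ)/def2-SVP. For this step the calculation gives a reaction energy of -49.7 kcal/mol at M06-2X/def2-TZVP and of -56.1 kcal/mol at ωB97M-V/def2-TZVP: the reaction energy shifts by -6.4 kcal/mol. Among the 133 steps counted for this class, the shift has a median of -5.8 kcal/mol, eight of ten from -6.5 kcal/mol to -5.1 kcal/mol; this step is among those counted and lies inside that span. On a further step of the class, the class's rule gives that step's reaction energy at ωB97M-V/def2-TZVP as the one at M06-2X/def2-TZVP less 5.8 kcal/mol, usually to within 0.7 kcal/mol, as far as that span reaches from the median; such a margin covers the move from one level to the other and says nothing of the error left at the second. Worked on this step, -49.7 kcal/mol less 5.8 kcal/mol makes -55.5 kcal/mol, against -56.1 kcal/mol at ωB97M-V/def2-TZVP; the two values lie 0.6 kcal/mol apart, inside the margin.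

How often such an estimate holds was counted on some computed cases of the class; for further cases it may hold less often.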